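How high is the barrier of the step `C[Si](C)(C)C[N@H+:3](C)[BH3-:4].O=[C:9]=[O:6]>>C[Si](C)(C)C[N:3](C)[BH2:4].O=[CH:9][OH:6]`, and how far does that number differ from one level of theory to the next?

Two bonds have to form, H3-O6 and H4-C9, and two have to break, H3-N3 and B4-H4. On the left, N3 carries a methyl group, a methylene group bound to silicon, the hydrogen H3 and the boron atom B4, with a positive formal charge on N3 and a negative one on B4. Hydrogen H3 passes from nitrogen to the oxygen O6, hydrogen H4 passes from boron to the carbon C9, and C9-O6 drops to a single bond. On the right, N3 and B4 carry no formal charge. The step drawn here, read from left to right, is a transfer of two hydrogens from an amine borane to carbon dioxide.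

The saddle point and the minima on both sides were optimised at B3LYP-D3(BJ)/def2-SVP in the gas phase, and each further level below is a single point on those structures. Two questions stand open. How high is the barrier at the level of the optimisation, and what does each further level give for the barrier and for the reaction energy?

Unless the sentence names something else, read every energy as electronic energy at B3LYP-D3(BJ)/def2-SVP in the gas phase and every barrier as measured from the separated molecules. The calculation gives this step a barrier of 16.6 kcal/mol at B3LYP-D3(BJ)/def2-SVP in the gas phase, in electronic energy, above the separated molecules and a reaction energy of 2.3 kcal/mol at B3LYP-D3(BJ)/def2-SVP in the gas phase, in electronic energy, between the separate, relaxed molecules of the two sides.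

Start with one functional in two basis sets. The first of these single points yields a barrier of 24.6 kcal/mol at B3LYP/6-31G(d)//B3LYP-D3(BJ)/def2-SVP in the gas phase, in electronic energy, above the separated molecules and a reaction energy of 1.9 kcal/mol at B3LYP/6-31G(d)//B3LYP-D3(BJ)/def2-SVP in the gas phase, in electronic energy, between the separate, relaxed molecules of the two sides. With B3LYP-D3(BJ)/def2-SVP as the reference, B3LYP/6-31G(d)//B3LYP-D3(BJ)/def2-SVP gives a barrier, counted from the separated molecules, that is 8.0 kcal/mol higher, in electronic energy in the gas phase. The second brings a barrier of 21.9 kcal/mol at B3LYP/def2-SVP//B3LYP-D3(BJ)/def2-SVP in the gas phase, in electronic energy, above the separated molecules and a reaction energy of 0.8 kcal/mol at B3LYP/def2-SVP//B3LYP-D3(BJ)/def2-SVP in the gas phase, in electronic energy, between the separate, relaxed molecules of the two sides. For this saddle point, with B3LYP-D3(BJ)/def2-SVP as the reference, B3LYP/def2-SVP//B3LYP-D3(BJ)/def2-SVP gives a barrier, counted from the separated molecules, that is 5.3 kcal/mol higher, in electronic energy in the gas phase.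

Two other functionals remain, each with its own basis set. The first of them assigns the step a barrier of 22.6 kcal/mol at M06-2X/6-311+G(d,p)//B3LYP-D3(BJ)/def2-SVP in the gas phase, in electronic energy, above the separated molecules and a reaction energy of 1.6 kcal/mol at M06-2X/6-311+G(d,p)//B3LYP-D3(BJ)/def2-SVP in the gas phase, in electronic energy, between the separate, relaxed molecules of the two sides. With B3LYP-D3(BJ)/def2-SVP as the reference, M06-2X/6-311+G(d,p)//B3LYP-D3(BJ)/def2-SVP gives a barrier, counted from the separated molecules, that is 6.0 kcal/mol higher, in electronic energy in the gas phase. The last single point on these structures comes out with a barrier of 25.1 kcal/mol at ωB97M-V/def2-TZVP//B3LYP-D3(BJ)/def2-SVP in the gas phase, in electronic energy, above the separated molecules and a reaction energy of 3.4 kcal/mol at ωB97M-V/def2-TZVP//B3LYP-D3(BJ)/def2-SVP in the gas phase, in electronic energy, between the separate, relaxed molecules of the two sides. For the same saddle point, with B3LYP-D3(BJ)/def2-SVP as the reference, ωB97M-V/def2-TZVP//B3LYP-D3(BJ)/def2-SVP gives a barrier, counted from the separated molecules, that is 8.5 kcal/mol higher, in electronic energy in the gas phase.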